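`[cH:7]1[cH:5][cH:2][n:6][n:10][cH:4]1.CC(C)[C:11](C)=[CH2:8]`

Start with what sits where. The first molecule is a six-membered ring with two neighbouring nitrogens. In it, C2 stands next to N6 and C4 stands next to N10, and each of these carbons carries one hydrogen. The second molecule is an alkene. Its C8 is a plain methylene end, while C11 carries a methyl group and an isopropyl group. The reaction as drawn is `[cH:7]1[cH:5][cH:2][n:6][n:10][cH:4]1.CC(C)[C:11](C)=[CH2:8]>>CC(C)[C@@:11]1(C)[C@@H:4]2[CH:7]=[CH:5][C@@H:2]([N:6]=[N:10]2)[CH2:8]1`. As drawn, from left to right, this step is a Diels-Alder reaction of an azine with an alkene. Two bonds form, C2-C8 and C4-C11. In the product, C7-C5 and N6-N10 are drawn as double bonds, and C8-C11 has dropped from a double to a single bond.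

What should that cost? The forecaster reasoned that the ring would be the acceptor and the alkene the donor. It expected the alkyl groups to help electronically. It also expected the two groups on C11 to hamper the approach to C4. The forecaster reasoned that the main cost would be the ring giving up its stabilization. It thought an alkene with no activating group in conjugation would help only modestly. From this one would expect a barrier somewhat above that of a simple diene. The forecaster reasoned that two new single bonds replacing two pi bonds should release energy. It expected the lost ring stabilization, the bicyclic framework with its azo bridge and the quaternary centre at C11 to cancel much of that gain, so the step should be only mildly downhill.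

Now for the energies. Here the level is ωB97M-V/def2-TZVP//B3LYP-D3(BJ)/def2-SVP in the gas phase, energies are told in electronic energy and a barrier is measured from the separated molecules, save where something else is named. The calculation finds a barrier of 27.7 kcal/mol above the separated molecules, in electronic energy at ωB97M-V/def2-TZVP//B3LYP-D3(BJ)/def2-SVP in the gas phase. The blind forecast of 30.0 kcal/mol for the barrier in electronic energy above the separated molecules at ωB97M-V/def2-TZVP//B3LYP-D3(BJ)/def2-SVP in the gas phase came out 2.3 kcal/mol too high.

Zero-point energy is the first correction, and with it the calculation has a barrier of 29.3 kcal/mol above the separated molecules, in electronic energy with zero-point energy at ωB97M-V/def2-TZVP//B3LYP-D3(BJ)/def2-SVP in the gas phase. Enthalpy is next, with a barrier of 28.4 kcal/mol above the separated molecules, in enthalpy at ωB97M-V/def2-TZVP//B3LYP-D3(BJ)/def2-SVP in the gas phase. For free energy the figure is a barrier of 43.2 kcal/mol above the separated molecules, in free energy (harmonic, 1 atm) at ωB97M-V/def2-TZVP//B3LYP-D3(BJ)/def2-SVP in the gas phase. The low-mode treatment after Grimme places the entropy of each vibration between that of a harmonic oscillator and that of a free rotor, closer to the rotor the softer the vibration, and it leaves zero-point energy and enthalpy harmonic. That treatment gives a barrier of 43.0 kcal/mol above the separated molecules, in free energy (low modes after Grimme, 1 atm) at ωB97M-V/def2-TZVP//B3LYP-D3(BJ)/def2-SVP in the gas phase. Changing the standard state gives a barrier of 41.3 kcal/mol above the separated molecules, in free energy (harmonic, 1 M) at ωB97M-V/def2-TZVP//B3LYP-D3(BJ)/def2-SVP in the gas phase. The low-mode figure on that same standard state is a barrier of 41.1 kcal/mol above the separated molecules, in free energy (low modes after Grimme, 1 M) at ωB97M-V/def2-TZVP//B3LYP-D3(BJ)/def2-SVP in the gas phase.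

Next, keep the structures and change the method. One set of structures, the saddle point and the minima on both sides as optimised at B3LYP-D3(BJ)/def2-SVP, gives a barrier in electronic energy above the separated molecules in the gas phase of 24.4 kcal/mol at B3LYP-D3(BJ)/def2-SVP, 36.0 kcal/mol at B3LYP/6-31G(d), 20.8 kcal/mol at PBE0-D3(BJ)/def2-SVP and 27.7 kcal/mol at ωB97M-V/def2-TZVP. Set against the geometry's own level, from B3LYP-D3(BJ)/def2-SVP to B3LYP/6-31G(d)//B3LYP-D3(BJ)/def2-SVP the barrier, counted from the separated molecules, rises by 11.6 kcal/mol; both barriers are in electronic energy in the gas phase. Alongside that, from B3LYP-D3(BJ)/def2-SVP to PBE0-D3(BJ)/def2-SVP//B3LYP-D3(BJ)/def2-SVP the barrier, counted from the separated molecules, falls by 3.6 kcal/mol; both barriers are in electronic energy in the gas phase.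

Solvent comes last. Going from the gas phase to a conductor-like polarizable continuum model of toluene at B3LYP-D3(BJ)/def2-SVP, in electronic energy, moves the barrier, counted from the separated molecules, by 0.8 kcal/mol: the two values count as about the same. Next to that, going from the gas phase to the SMD (solvation model based on density) continuum model of toluene at B3LYP-D3(BJ)/def2-SVP, in electronic energy, raises the barrier, counted from the separated molecules, by 1.4 kcal/mol. Then, going from the gas phase to a conductor-like polarizable continuum model of acetonitrile at B3LYP-D3(BJ)/def2-SVP, in electronic energy, raises the barrier, counted from the separated molecules, by 1.5 kcal/mol. Finally, going from the gas phase to the SMD (solvation model based on density) continuum model of acetonitrile at B3LYP-D3(BJ)/def2-SVP, in electronic energy, raises the barrier, counted from the separated molecules, by 1.6 kcal/mol.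

And where does the step lead? The step has a reaction energy that comes to -6.2 kcal/mol between the minima at the two ends of the path, in electronic energy at ωB97M-V/def2-TZVP//B3LYP-D3(BJ)/def2-SVP in the gas phase. It carries a reaction energy that comes to 0.4 kcal/mol between the minima at the two ends of the path, in electronic energy at B3LYP-D3(BJ)/def2-SVP in the gas phase. It reaches a reaction energy that comes to -10.3 kcal/mol between the separate, relaxed molecules of the two sides, in electronic energy at ωB97M-V/def2-TZVP//B3LYP-D3(BJ)/def2-SVP in the gas phase. The blind forecast of -10.0 kcal/mol for the reaction energy in electronic energy between the separate, relaxed molecules of the two sides at ωB97M-V/def2-TZVP//B3LYP-D3(BJ)/def2-SVP in the gas phase came out 0.3 kcal/mol too high, which counts as a hit.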